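`COC[N:9]=[N+:7]=[N-:3].NC(=O)[CH:8]=[CH2:2]`

Notes to self on the azide plus acrylamide cycloaddition. At the saddle point the reacting atoms N9, N7, N3, C8 and C2 form a ring of five atoms, and the amide carbonyl group is s-cis to the reacting C2-C8 double bond. Those five atoms carry every change of the step.

The partners are `COC[N:9]=[N+:7]=[N-:3]` and `NC(=O)[CH:8]=[CH2:2]`. In the azide, N9 bears the methoxymethyl group, N7 is the middle nitrogen with the formal positive charge, and N3 is the terminal nitrogen with the formal negative charge. In the alkene, C8 bears the carboxamide group and C2 is the unsubstituted methylene end. Reading across to `COC[N:9]1[N:7]=[N:3][C@H:8](C(N)=O)[CH2:2]1`: N9-C2 forms and N3-C8 forms, two new bonds that join the substituted nitrogen to the methylene end and the terminal nitrogen to the carbon with the amide. N9-N7 drops to a single bond, and C2-C8 drops to a single bond. The formal charges on N7 and N3 are gone in the product as drawn.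

The saddle point and the minima on both sides were optimised at B3LYP-D3(BJ)/def2-SVP; every other level below is a single point on those structures.

Questions to keep in view. How high is the barrier at the geometry's own level? What does each of the other levels make of the same saddle point? Which way, and by how much, does each differ from the geometry's own level?

Convention for the energies: what follows is electronic energy at B3LYP-D3(BJ)/def2-SVP in the gas phase wherever nothing else is named, with each barrier counted from the separated molecules.

For the climb from azide and alkene to the saddle point, keeping the structures of the saddle point and of the minima on both sides as B3LYP-D3(BJ)/def2-SVP gave them, the barrier in electronic energy above the separated molecules in the gas phase is 6.8 kcal/mol at B3LYP-D3(BJ)/def2-SVP, 13.7 kcal/mol at B3LYP/6-31G(d), 12.0 kcal/mol at B3LYP-D3(BJ)/def2-TZVP, 10.3 kcal/mol at M06-2X/6-31G(d), 15.7 kcal/mol at M06-2X/def2-TZVP and 12.9 kcal/mol at ωB97X-D/6-311+G(d,p).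

Reaction energies next, same order of levels. The geometry's own level gives a reaction energy of -33.0 kcal/mol in electronic energy between the separate, relaxed molecules of the two sides at B3LYP-D3(BJ)/def2-SVP in the gas phase. The single point that comes next yields a reaction energy of -27.7 kcal/mol in electronic energy between the separate, relaxed molecules of the two sides at B3LYP/6-31G(d)//B3LYP-D3(BJ)/def2-SVP in the gas phase. Then comes a reaction energy of -25.3 kcal/mol in electronic energy between the separate, relaxed molecules of the two sides at B3LYP-D3(BJ)/def2-TZVP//B3LYP-D3(BJ)/def2-SVP in the gas phase. The next two entries are a reaction energy of -39.6 kcal/mol in electronic energy between the separate, relaxed molecules of the two sides at M06-2X/6-31G(d)//B3LYP-D3(BJ)/def2-SVP in the gas phase and a reaction energy of -31.5 kcal/mol in electronic energy between the separate, relaxed molecules of the two sides at M06-2X/def2-TZVP//B3LYP-D3(BJ)/def2-SVP in the gas phase. The remaining one is a reaction energy of -35.3 kcal/mol in electronic energy between the separate, relaxed molecules of the two sides at ωB97X-D/6-311+G(d,p)//B3LYP-D3(BJ)/def2-SVP in the gas phase.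

Now the shifts of the barrier against the geometry's own level, one per line of thought. In electronic energy in the gas phase, the change from B3LYP-D3(BJ)/def2-SVP to B3LYP/6-31G(d)//B3LYP-D3(BJ)/def2-SVP raises the barrier, counted from the separated molecules, by 7.0 kcal/mol. In electronic energy in the gas phase, the change from B3LYP-D3(BJ)/def2-SVP to B3LYP-D3(BJ)/def2-TZVP//B3LYP-D3(BJ)/def2-SVP raises the barrier, counted from the separated molecules, by 5.2 kcal/mol. In electronic energy in the gas phase, the change from B3LYP-D3(BJ)/def2-SVP to M06-2X/6-31G(d)//B3LYP-D3(BJ)/def2-SVP raises the barrier, counted from the separated molecules, by 3.5 kcal/mol. In electronic energy in the gas phase, the change from B3LYP-D3(BJ)/def2-SVP to M06-2X/def2-TZVP//B3LYP-D3(BJ)/def2-SVP raises the barrier, counted from the separated molecules, by 8.9 kcal/mol. In electronic energy in the gas phase, the change from B3LYP-D3(BJ)/def2-SVP to ωB97X-D/6-311+G(d,p)//B3LYP-D3(BJ)/def2-SVP raises the barrier, counted from the separated molecules, by 6.1 kcal/mol.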